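`O=[C:9]1[C@@H:7]2[C@H](F)C[C@@H:3]([CH:8]=[CH:1]2)[O:2]1`

C7-C9 and C3-O2: those are the bonds to look at in `O=[C:9]1[C@@H:7]2[C@H](F)C[C@@H:3]([CH:8]=[CH:1]2)[O:2]1>>O=[C:9]=[O:2].F[C@@H]1C[CH:3]=[CH:8][CH:1]=[CH:7]1`, and both of them have to break. As drawn, from left to right, this step is a retro-Diels-Alder loss of carbon dioxide from the bicyclic adduct of a 2-pyrone and an alkene. What do you have on the left? One molecule, `O=[C:9]1[O:2][C@@H:3]2[CH:8]=[CH:1][C@H:7]1[C@H](F)C2`, a bicyclic lactone with C3 and C7 as its bridgeheads. Three bridges span them: C9 and O2, the carbonyl carbon and ring oxygen of the lactone; C1 and C8, joined by a carbon-carbon double bond; and a methylene paired with a fluorine-bearing carbon. And on the right? You have two molecules. One is `O=[C:9]=[O:2]`, carbon dioxide, built from C9, O2 and the carbonyl oxygen. The other is `F[C@H]1[CH:7]=[CH:1][CH:8]=[CH:3]C1`, a fluorinated cyclohexadiene that holds all the remaining carbons and the fluorine. Which atoms are newly joined on the product side? None: each remaining bond that changes links a pair of atoms already bonded on the left. C7-C1 rises to a double bond. C3-C8 rises to a double bond as well, and C1-C8 between them drops to a single bond. In the departing molecule, C9-O2 rises to a double bond. What sits at the reacting atoms? The fluorine stands on the carbon next to C7, and the methylene stands next to C3. Each reaction energy is the difference between the separate, relaxed molecules of the two sides: what the product side has, less what the reactant side has; a single level serves throughout, B3LYP-D3(BJ)/def2-SVP in the gas phase, for geometries and harmonic frequencies too; in this class one molecule becomes two. In electronic energy the reaction energy is -4.1 kcal/mol, with zero-point energy -7.7 kcal/mol: this step's correction comes to -3.6 kcal/mol. Zero-point energy is what vibrations hold even at absolute zero; two molecules made from one have fewer vibrations together than the one had. Class aside, over 8,144 computed steps in which one molecule becomes two, none larger than 24 non-hydrogen atoms, the corrections centre on a median of -3.8 kcal/mol, with four in five between -5.0 kcal/mol and -2.4 kcal/mol; for a step whose class is not counted, that gives: electronic reaction energy less 3.8 kcal/mol, margin 1.4 kcal/mol. Narrowed to this class (384 counted steps) the median correction is -3.6 kcal/mol and four in five fall between -3.8 kcal/mol and -3.1 kcal/mol; the step told here stands inside that range. The finer rule puts the reaction energy with zero-point energy of a further step of the class at its electronic reaction energy less 3.6 kcal/mol, margin 0.5 kcal/mol (how far that range reaches from its median); the margins told here describe the correction's spread, not the reaction energy's accuracy. The coarser rule, worked on this step, gives -7.9 kcal/mol where the calculation has -7.7 kcal/mol: 0.2 kcal/mol apart, inside the coarser rule's margin of 1.4 kcal/mol. The class's rule on this step: -4.1 kcal/mol less 3.6 kcal/mol gives -7.7 kcal/mol, which is the computed value to the tenth; here the class's rule comes nearer.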